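What sits at the reacting carbons of `C[C:9](C)=[N+:1]=[N-:4].C[C:6](C)=[S:5]>>C[C:9]1(C)[N:1]=[N:4][C:6](C)(C)[S:5]1`? Two methyl groups on C9, and two methyl groups on C6. As drawn, from left to right, this step is a 1,3-dipolar cycloaddition of a diazo compound to a thiocarbonyl group. Now take the left side, one molecule at a time. The diazo compound `C[C:9](C)=[N+:1]=[N-:4]` is a chain of three atoms, C9, N1 and N4, with a positive formal charge on N1 and a negative one on N4. The other molecule, `C[C:6](C)=[S:5]`, has S5 double-bonded to C6. What stands on the right? One neutral molecule, `C[C:9]1(C)[N:1]=[N:4][C:6](C)(C)[S:5]1`, a five-membered ring of C9, N1, N4, C6 and S5. Which bonds are new? C9-S5 forms, and N4-C6 forms. Which are gone? No pair of atoms comes apart: C9-N1 drops to a single bond, and S5-C6 drops to a single bond. What does each carbon hold on the product side? C9 holds two methyl groups, N1 and S5; C6 holds two methyl groups, N4 and S5. A reaction energy is the difference between the separate, relaxed molecules of the two sides; the two levels differ in how the energy is computed, not in the structures: the geometries are those of B3LYP-D3(BJ)/def2-SVP; electronic energies in the gas phase are used throughout. This step's reaction energy is -37.0 kcal/mol at M06-2X/def2-TZVP and -40.3 kcal/mol at ωB97M-V/def2-TZVP, a shift of -3.3 kcal/mol. Over 71 counted steps of this class, the shift has a median of -3.3 kcal/mol, eight of ten from -4.0 kcal/mol to -2.6 kcal/mol; among those counted, this step lies inside that span. Given a further step of the class, its reaction energy at M06-2X/def2-TZVP less 3.3 kcal/mol stands for the one at ωB97M-V/def2-TZVP, allowing 0.7 kcal/mol (how far that span reaches from its median); that margin is on the change of level alone. On this step -37.0 kcal/mol less 3.3 kcal/mol gives -40.3 kcal/mol, which is the value computed at ωB97M-V/def2-TZVP to the tenth.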